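I start at the fork. The same two molecules go in each time: `O=[C:3]=[CH:8]F` and `C1C[CH:1]=[CH:5]O1`. The fluorinated partner offers C3, which carries the oxygen, and C8, which carries the fluorine. The five-membered ring offers C1 and C5. C5 sits next to the ring oxygen, and C1 sits next to a methylene group.

Two pairings are open. On path 1, C8-C5 forms and C3-C1 forms, which gives `O=[C:3]1[C@@H:8](F)[C@H:5]2OCC[C@@H:1]12`. On path 2, C8-C1 forms and C3-C5 forms, which gives `O=[C:3]1[C@H:8](F)[C@H:1]2CCO[C@@H:5]12`. Either way a four-membered ring closes onto the five-membered one. On either path C8-C3 drops to a single bond, and the ring's own double bond between C1 and C5 drops to a single bond as well. What differs is which carbon of the fluorinated partner meets the carbon next to the ring oxygen.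

I write down my questions. How close are the two new contacts at each saddle point? Which of the two new bonds has come further there? How high is each barrier, and how wide is the gap?

I take path 1 and look at its geometry. The optimised saddle point shows 2.81 Å for C8-C5 and 1.99 Å for C3-C1 at the transition state of path 1. Distances alone do not tell me how much bonding is there, and I need a measure for that. For this text, bond orders are Wiberg bond orders in the IAO basis, at B3LYP-D3(BJ)/def2-SVP. By that measure, C3-C1 stands at 41% of its change in bond order at the transition state of path 1. For the other contact, C8-C5 stands at 8% of its change in bond order. As for the sequence, at the transition state of path 1, C8-C5 is less advanced than C3-C1. On where this point lies along the way, the transition state of path 1 is early.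

Now path 2, with the same questions. Its saddle point has 2.57 Å for C8-C1 and 1.78 Å for C3-C5 at the transition state of path 2. In bond-order terms, C3-C5 stands at 61% of its change in bond order. For the contact at the fluorine-bearing carbon, C8-C1 stands at 26% of its change in bond order. On the sequence here, at the transition state of path 2, C8-C1 is less advanced than C3-C5. For its place along the way, the transition state of path 2 is central.

The geometry is done and I move to energies. The convention comes before any number: energies are given in electronic energy at ωB97M-V/def2-TZVP//B3LYP-D3(BJ)/def2-SVP in the gas phase, unless something else is named, and a barrier is counted from the separated molecules.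

I ask about the products before the barriers. In the calculation, the reaction energy in electronic energy between the separate, relaxed molecules of the two sides at ωB97M-V/def2-TZVP//B3LYP-D3(BJ)/def2-SVP in the gas phase on path 1, -40.3 kcal/mol, is lower than that on path 2, -37.2 kcal/mol.

Then the barriers, both from the common zero. The computed result is that going from path 2 to path 1 lowers the barrier in electronic energy above the separated molecules at ωB97M-V/def2-TZVP//B3LYP-D3(BJ)/def2-SVP in the gas phase by 14.0 kcal/mol, from 15.8 kcal/mol to 1.8 kcal/mol.

I also check the geometry's own level. There, the barrier in electronic energy above the separated molecules at B3LYP-D3(BJ)/def2-SVP in the gas phase on path 1, -2.9 kcal/mol, is lower than that on path 2, 10.8 kcal/mol.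

I commit to the verdict: path 1 is favoured over path 2, of the paths computed.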